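How high is the barrier of this step, and how long is the new bond at the saddle point?

Let us begin with what the forecaster had. It saw the structures and the bonds that change, and it saw no number from the calculation. The reaction as drawn is `c1(OC)cc(cc(n1)OC)[C:7](=[CH2:2])c1c2c(cccc2)[nH]c1.C[N:8](C)[CH2:3]>>O(c1nc(cc([C:7]([CH2:2][CH2:3][N:8](C)C)c2c3c(cccc3)[nH]c2)c1)OC)C`. What happens here is an addition of a carbon radical to the methylene end of a vinyl arene. In the substrate, C2 is the methylene carbon and C7 carries the indole ring and the pyridine ring with its two methoxy groups. In the radical, C3 is the carbon bonded to N8. Between the two sides, C2-C3 forms and C2-C7 drops to a single bond.

The forecaster reasoned that a sigma bond replacing a pi bond should make the step strongly exothermic. It expected the new radical at C7 to be doubly benzylic. The forecaster concluded that the transition state should be early, with the forming bond long. It expected a real barrier all the same. The forecaster reasoned that the attacking radical would lose the stabilisation from the nitrogen lone pair. It expected the indole to work against a polar match with this nucleophilic radical. It expected the pyridine ring to help somewhat by accepting charge. The forecaster judged that attack at the terminal carbon would be easy. It thought that twisted aryl rings would cost a little as conjugation developed. The forecaster also reasoned that contacts between the partners would be partly lost at the saddle point, and that this would add to the barrier. It concluded with one value for the barrier and one value for the forming distance.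

Now to the calculation. For what comes next, gas-phase electronic energy is meant, measured from the two partners' complex. Behind both geometries and energies stands OrbMol v2 (a neural network potential).

The step as drawn has a reaction energy that comes to -23.3 kcal/mol from the first minimum to the last. The climb comes out as a barrier of 5.2 kcal/mol. The blind guess of 6.5 kcal/mol for the barrier ended up 1.3 kcal/mol too high. A single conformer and arrangement of the partners was followed, and a lower one may exist.

Next come the bonds. The double bond of the substrate appears with a C2-C7 separation of 1.33 Å in the path's first minimum, C2-C7 at 1.37 Å at the saddle and C2-C7 at 1.50 Å at the path's product end. The carbon-nitrogen bond of the radical appears with an N8-C3 separation of 1.38 Å at the path's reactant end, N8-C3 at 1.37 Å at the saddle point and N8-C3 at 1.45 Å at the end of the path. For the new bond, the optimised structures give a C2-C3 separation of 1.55 Å at the path's product end and C2-C3 at 2.33 Å at the saddle. The guess of 2.34 Å for C2-C3 turned out 0.01 Å too long. The potential mimics ωB97M-V/def2-TZVPD.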